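`O=[C:3]=[C:4](F)F.FC(F)(F)[C:9]#[CH:8]`

"How do I compare four reactions that differ only in the group on C4?"

Which quantity moves from member to member along with the barrier: the reaction energy, a distance at the transition state, or a charge? Let us take this patiently, and begin with a drawing.

Here is the fluoro member: `O=[C:3]=[C:4](F)F.FC(F)(F)[C:9]#[CH:8]>>O=[C:3]1[C:4](F)(F)[C:9](C(F)(F)F)=[CH:8]1`. One molecule is `O=[C:3]=[C:4](F)F`, the other is the alkyne `[CH:8]#[C:9]C(F)(F)F`, and this same alkyne serves in all four members. Read the labels with care. C3 is the carbon that carries the oxygen, and C4 is the carbon next to it, which carries the varied groups. C9 is the alkyne carbon that bears the trifluoromethyl group, and C8 is the alkyne carbon that bears hydrogen. Two bonds form in every member, C4-C9 and C3-C8. C4-C3 drops to a single bond. The triple bond C8-C9 ends up as a double bond in the new ring. The product `O=C1C=C(C(F)(F)F)C1(F)F` holds a four-membered ring, and the products of the other members hold a ring of that size too.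

What differs, then? Only the two like groups on C4, the atom that takes the new bond to C9. The fluoro member carries two fluorine atoms there. The cyanomethyl member starts from `N#CC[C:4](=[C:3]=O)CC#N`, the acetoxymethyl member from `CC(=O)OC[C:4](=[C:3]=O)COC(C)=O` and the trifluoromethoxy member from `O=[C:3]=[C:4](OC(F)(F)F)OC(F)(F)F`. Now sort them by the atom bonded directly to C4. In the fluoro member it is fluorine, and in the trifluoromethoxy member it is oxygen. In the cyanomethyl and acetoxymethyl members it is a methylene carbon, and the cyano group or the acetoxy group hangs on that methylene. The drawing alone thus gives two pairs. Keep both pairs in view as the numbers arrive.

How high is the climb in each member? Energies are given in electronic energy at ωB97M-V/def2-TZVP//B3LYP-D3(BJ)/def2-SVP in the gas phase and a barrier is counted from the separated molecules, unless something else is named. In rising order of the barrier in electronic energy above the separated molecules at ωB97M-V/def2-TZVP//B3LYP-D3(BJ)/def2-SVP in the gas phase: the fluoro member, 13.8 kcal/mol; the trifluoromethoxy member, 21.9 kcal/mol; the cyanomethyl member, 32.7 kcal/mol, and the acetoxymethyl member, 32.8 kcal/mol, about the same. Across the four, the calculation has a range of 19.0 kcal/mol between the lowest and the highest value of the barrier in electronic energy above the separated molecules at ωB97M-V/def2-TZVP//B3LYP-D3(BJ)/def2-SVP in the gas phase in the series.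

Now lay other quantities beside that order, one at a time. Begin with the energy of the whole reaction. In rising order of the reaction energy in electronic energy between the separate, relaxed molecules of the two sides at ωB97M-V/def2-TZVP//B3LYP-D3(BJ)/def2-SVP in the gas phase: the fluoro member, -73.0 kcal/mol; the trifluoromethoxy member, -58.5 kcal/mol; the cyanomethyl member, -48.3 kcal/mol; the acetoxymethyl member, -45.7 kcal/mol.

Does the reaction energy go along with the barrier here?

Among the four members, in every pair that differs in both, the lower barrier in electronic energy above the separated molecules at ωB97M-V/def2-TZVP//B3LYP-D3(BJ)/def2-SVP in the gas phase goes with the lower reaction energy between the separate, relaxed molecules of the two sides.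

Turn now to the structures at the transition state. By bond order is meant the Wiberg bond order in the IAO basis, by charge the IAO charge, at B3LYP-D3(BJ)/def2-SVP. Look at C3-C8 in each member, the new bond at the carbon that carries the oxygen. In rising order of the length of C3-C8 at the transition state: the acetoxymethyl member, 1.65 Å; the cyanomethyl member, 1.71 Å; the trifluoromethoxy member, 1.76 Å; the fluoro member, 1.96 Å.

Does the C3-C8 distance go along with the barrier?

Among the four members, in every pair that differs in both, the lower barrier in electronic energy above the separated molecules at ωB97M-V/def2-TZVP//B3LYP-D3(BJ)/def2-SVP in the gas phase goes with the longer C3-C8 distance at the transition state.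

The other new bond is C4-C9. In rising order of the length of C4-C9 at the transition state: the acetoxymethyl member, 2.66 Å, and the cyanomethyl member, 2.68 Å, about the same; the trifluoromethoxy member, 2.72 Å; the fluoro member, 2.76 Å. Which of the two bonds has come further within each member? At the transition state of the fluoro member, C4-C9 is less advanced than C3-C8, and C3-C8 is further along than C4-C9 at the transition state of the trifluoromethoxy member. Among the methylene pair, C3-C8 is further along than C4-C9 at the transition state of the cyanomethyl member, and at the transition state of the acetoxymethyl member, C4-C9 is less advanced than C3-C8.

Where does each transition state stand along its path? The transition state of the fluoro member is early, and the transition state of the trifluoromethoxy member is early. In the methylene pair, the transition state of the cyanomethyl member is early, and the transition state of the acetoxymethyl member is central.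

Now the charges on the two atoms joined by C4-C9, the bond that has the varied groups at one of its ends. Take the alkyne atom C9 to begin with. In rising order of the charge on C9 at the transition state: the fluoro member, -0.02 e, and the acetoxymethyl member, -0.01 e, about the same; the cyanomethyl member, 0.02 e, and the trifluoromethoxy member, 0.03 e, about the same. Then comes C4, the atom that carries the varied groups. In rising order of the charge on C4 at the transition state: the acetoxymethyl member, -0.10 e, and the cyanomethyl member, -0.09 e, about the same; the trifluoromethoxy member, 0.19 e; the fluoro member, 0.40 e.

Does the charge on C4 go along with the barrier?

Among the four members, in every pair that differs in both, the lower barrier in electronic energy above the separated molecules at ωB97M-V/def2-TZVP//B3LYP-D3(BJ)/def2-SVP in the gas phase goes with the more positive charge on C4 at the transition state.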